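Look at the reactant `C[O:8][CH2:4][C:6]1(O)O[O:9]1` with me and read the groups off the drawing. C6 is a member of a three-membered ring that also holds two oxygen atoms, one of them O9. C6 carries a hydroxyl group as well, and its fourth bond goes to the methylene carbon C4. C4 in turn bears the ether oxygen O8, which ends in a methyl group. Now compare the product `C[O:8][C:6]1(O)O[O:9][CH2:4]1`. There the ring has four members, C4 has become part of it, and the methoxy group sits on C6.

Which bonds must change for that? C6-O9 breaks and C4-O8 breaks. C6-O8 forms and C4-O9 forms. The two oxygen atoms swap carbons across the link between C4 and C6, and the reacting atoms make a ring of four atoms at the transition state.

What would you say from the structures alone? The forecaster reasoned that the small ring is the weak spot and that its opening would leave C6 short of electrons. It reasoned that O8 would then bridge over to C6, so that C6-O8 should develop before C4-O9. The forecaster pictured O9 swinging onto C4 only afterwards, so it expected a single transition state with two separate phases. It thought the saddle point should sit near the middle of the path, because the displacement at C4 would still be to come. For the height, the forecaster argued that swapping two carbon-oxygen bonds should be costly, but that relief in the small ring and the oxygen atoms on C6 would help.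

Now walk the path. Two conventions are needed: energies are given in electronic energy at B3LYP-D3(BJ)/def2-SVP in the gas phase, unless something else is named, and a barrier is counted from the minimum at the reactant end of the path; and by bond order is meant the Wiberg bond order in the IAO basis, by charge the IAO charge.

Where do the four atoms stand near the start of the stretch? Watch the two bonds of the reactant and the two open distances: 3% into the stretch of the path in which the bonds change, the electronic energy at B3LYP-D3(BJ)/def2-SVP in the gas phase stands at 22.1 kcal/mol above the minimum at the reactant end of the path; C6-O8 is 2.18 Å long (bond order 0.05), C4-O9 is 2.53 Å long (0.01), C6-O9 is 1.61 Å long (0.71), C4-O8 is 1.42 Å long (0.95).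

Keep your eye on the small ring as you go on. As for the sequence, along the path C6-O9 changes before C6-O8. The same holds against the ether bond: along the path C6-O9 changes before C4-O8. And the two new bonds, taken against each other? The blind forecast that C6-O8 would change before C4-O9 along the path has the numbers leaning in its favour: the lengths and bond orders near both ends of the stretch put C6-O8 ahead, though not by enough on every measure for a firm call.

Where is the top? In the calculation the transition state lies at 58% of the stretch of the path in which the bonds change. On that location, the blind forecast that the transition state would be central holds: judged by how far the bond changes have come, the transition state is central. Regarding the profile as a whole, the forecast that the path would run in two stages does not hold: the path has a single stage.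

How high is the top? The path's own level gives a barrier of 78.0 kcal/mol in electronic energy above the minimum at the reactant end of the path at B3LYP-D3(BJ)/def2-SVP in the gas phase. A single-point energy on the same geometries yields a barrier of 80.8 kcal/mol in electronic energy above the minimum at the reactant end of the path at ωB97M-V/def2-TZVP//B3LYP-D3(BJ)/def2-SVP in the gas phase. The blind forecast of 32.0 kcal/mol for the barrier in electronic energy above the minimum at the reactant end of the path at B3LYP-D3(BJ)/def2-SVP in the gas phase was 46.0 kcal/mol too low.

Finally, look at the product end, where the four-membered ring is to be read from the same four distances: 97% into the stretch of the path in which the bonds change, the electronic energy at B3LYP-D3(BJ)/def2-SVP in the gas phase stands at 42.9 kcal/mol above the minimum at the reactant end of the path; C6-O8 is 1.43 Å long (bond order 0.91), C4-O9 is 1.83 Å long (0.82), C6-O9 is 2.10 Å long (0.02), C4-O8 is 2.20 Å long (0.07).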